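Both paths leave from one structure, `[Cl:6][C:9][CH2:2]c1ccco1`. Its furan ring is attached to C2, and C2 is joined to C9, the carbon that carries the chlorine. As drawn, two hydrogens sit on C2 and none on C9. One of the two, H2, is the atom that moves.

Which bonds change on each path? The two drawn reactions answer this: `Cl[C:9][CH2:2]c1ccco1>>Cl/[CH:9]=[CH:2]/c1ccco1` and `c1coc([CH2:2][C:9][Cl:6])c1>>c1coc(/[CH:2]=[CH:9]\[Cl:6])c1`. On both, H2-C2 breaks, H2-C9 forms, and C2-C9 rises to a double bond. In each product, C2 and C9 keep one hydrogen apiece, the chlorine stays on C9 and the furan ring stays on C2.

The list of bonds therefore leaves the fork open, and the paths go by the names of their products: the E-alkene `Cl/[CH:9]=[CH:2]/c1ccco1` and the Z-alkene `[Cl:6]/[CH:9]=[CH:2]\c1ccco1`. In the E-alkene the chlorine and the furan ring stand on opposite sides of the new double bond, and in the Z-alkene they stand on the same side. Where does H2 stand at each transition state? And what barrier does each path have?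

The E-alkene path comes first. H2 starts on C2 and ends on C9, and the two distances to watch are H2-C2 and H2-C9. Charges are IAO charges and bond orders are Wiberg bond orders in the IAO basis, at B3LYP-D3(BJ)/def2-SVP. The E-alkene saddle point shows lengths of 1.36 Å for H2-C9 and 1.28 Å for H2-C2 at the E-alkene transition state. Where along the path does this place it? The E-alkene transition state is central.

The Z-alkene path moves the same hydrogen between the same two carbons, and it brings the chlorine and the furan ring to one side. What does its saddle point look like? The optimised structure has lengths of 1.42 Å for H2-C9 and 1.25 Å for H2-C2 at the Z-alkene transition state. Here the Z-alkene transition state is early.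

Both saddle points now have their place on the path, and the next question is their height. Energies are given in electronic energy at ωB97M-V/def2-TZVP//B3LYP-D3(BJ)/def2-SVP in the gas phase, unless something else is named, and a barrier is counted from the reactant at its lowest located minimum. Each path has its barrier: the barrier in electronic energy above the reactant at its lowest located minimum at ωB97M-V/def2-TZVP//B3LYP-D3(BJ)/def2-SVP in the gas phase on the E-alkene path, 8.6 kcal/mol, and that on the Z-alkene path, 8.0 kcal/mol, are about the same. What is the gap between the two? In the calculation, the barrier in electronic energy above the reactant at its lowest located minimum at ωB97M-V/def2-TZVP//B3LYP-D3(BJ)/def2-SVP in the gas phase of the Z-alkene path and that of the E-alkene path lie 0.6 kcal/mol apart, which counts as about the same. On the fork itself, the Z-alkene path and the E-alkene path lie too close to name a winner.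

The two products differ only in the arrangement around C2-C9. What reaction energy goes with each? The reaction energy in electronic energy between the separate, relaxed molecules of the two sides at ωB97M-V/def2-TZVP//B3LYP-D3(BJ)/def2-SVP in the gas phase on the E-alkene path, -61.7 kcal/mol, and that on the Z-alkene path, -61.6 kcal/mol, are about the same.

What tells the two transition states apart? The bond to the receiving carbon is the place to start. H2-C9 at the Z-alkene transition state, 1.42 Å, is longer than that bond at the E-alkene transition state, 1.36 Å. The other distance and the charge on the moving hydrogen come next: the two paths are about the same in the H2-C2 distance and the charge on H2, all at the transition state.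

That leaves the charges on the two carbons between which the hydrogen travels. At the carbon it leaves, the charge on C2 at the E-alkene transition state, -0.15 e, is more positive than that at the Z-alkene transition state, -0.18 e. At the carbon it reaches, the two saddle points carry a charge of -0.28 e on C9 at the E-alkene transition state and a charge of -0.26 e on C9 at the Z-alkene transition state.

One question remains: how do the two barriers read at the level used for the geometries? The barrier in electronic energy above the reactant at its lowest located minimum at B3LYP-D3(BJ)/def2-SVP in the gas phase on the Z-alkene path, 6.4 kcal/mol, is lower than that on the E-alkene path, 8.3 kcal/mol.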